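Which bonds have to be made and broken? In `CO[C:5](=[O:9])[CH-:6][N+:7]#[C:8]c1ccco1>>CO[c:5]1[o:9][c:8](-c2ccco2)[n:7][cH:6]1` one new bond is drawn, C8-O9, and none is drawn as breaking outright. The remaining changes lie in bond orders: C5-O9 drops to a single bond, C6-C5 gains double-bond character, and C8-N7 goes from the triple bond on the left to a ring bond on the right. The furan ring stays on C8 and the methoxy group stays on C5. As drawn, from left to right, this step is a ring closure of a C-acyl nitrile ylide to an oxazole.

A sceptic stops at the phrase "the barrier". One saddle point can be quoted as several numbers, all correct. So what has to be known? From what zero is it counted, at which level, and in which medium? How high is it under each choice, and where does the step end?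

The convention has to be stated before any number. Unless something else is named, an energy here is an electronic energy at ωB97M-V/def2-TZVP on geometries from B3LYP-D3(BJ)/def2-SVP in the gas phase and a barrier is counted from the reactant at its lowest located minimum. On that convention the closure has a barrier of 6.8 kcal/mol at ωB97M-V/def2-TZVP//B3LYP-D3(BJ)/def2-SVP in the gas phase, in electronic energy, above the reactant at its lowest located minimum.

What about the zero, then? One molecule stands on the left, so there are no two partners to separate. For the path itself, the calculation finds a barrier of 6.8 kcal/mol at ωB97M-V/def2-TZVP//B3LYP-D3(BJ)/def2-SVP in the gas phase, in electronic energy, above the minimum at the reactant end of the path.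

Next comes the level: what happens when the structures stay put and the energy method is exchanged? Level after level on the same structures (the saddle point and the minima on both sides, from B3LYP-D3(BJ)/def2-SVP), the barrier in electronic energy above the reactant at its lowest located minimum in the gas phase reads 8.8 kcal/mol at B3LYP-D3(BJ)/def2-SVP, 8.9 kcal/mol at M06-2X/6-31G(d), 10.3 kcal/mol at M06-2X/def2-TZVP, 7.8 kcal/mol at PBE0-D3(BJ)/def2-TZVP and 6.8 kcal/mol at ωB97M-V/def2-TZVP. Each entry also has to be set against the level that produced the geometries. For a first test, in electronic energy in the gas phase, the change from B3LYP-D3(BJ)/def2-SVP to M06-2X/6-31G(d)//B3LYP-D3(BJ)/def2-SVP moves the barrier, counted from the reactant at its lowest located minimum, by 0.1 kcal/mol: the two values count as about the same. For a second test, in electronic energy in the gas phase, the change from B3LYP-D3(BJ)/def2-SVP to M06-2X/def2-TZVP//B3LYP-D3(BJ)/def2-SVP raises the barrier, counted from the reactant at its lowest located minimum, by 1.5 kcal/mol.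

That leaves the medium. Two continuum treatments of each of two solvents are at hand, all at the level of the geometries. For the first solvent, going from the gas phase to a conductor-like polarizable continuum model of acetonitrile at B3LYP-D3(BJ)/def2-SVP, in electronic energy, moves the barrier, counted from the reactant at its lowest located minimum, by 1.0 kcal/mol: the two values count as about the same. In its second treatment, going from the gas phase to the SMD (solvation model based on density) continuum model of acetonitrile at B3LYP-D3(BJ)/def2-SVP, in electronic energy, raises the barrier, counted from the reactant at its lowest located minimum, by 1.1 kcal/mol. For the other solvent, going from the gas phase to a conductor-like polarizable continuum model of toluene at B3LYP-D3(BJ)/def2-SVP, in electronic energy, moves the barrier, counted from the reactant at its lowest located minimum, by 0.6 kcal/mol: the two values count as about the same. In its second treatment, going from the gas phase to the SMD (solvation model based on density) continuum model of toluene at B3LYP-D3(BJ)/def2-SVP, in electronic energy, raises the barrier, counted from the reactant at its lowest located minimum, by 1.1 kcal/mol.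

Where does the closure lead, once the saddle point is passed? The closure has a reaction energy of -17.9 kcal/mol at B3LYP-D3(BJ)/def2-SVP in the gas phase, in electronic energy, between the minima at the two ends of the path. The same closure has a reaction energy of -25.0 kcal/mol at ωB97M-V/def2-TZVP//B3LYP-D3(BJ)/def2-SVP in the gas phase, in electronic energy, between the minima at the two ends of the path.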